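Start with the groups on and next to the reacting atoms in `COC(OC)[C:1]1=[C:9](Cl)[C:5](=O)[C:4](=[O:3])[N:7]1C>>COC(OC)/[C:1]([C:9](Cl)=[C:5]=O)=[N:7]\C.[C-:4]#[O+:3]`. The step drawn here, read from left to right, is a loss of carbon monoxide from a pyrrole-2,3-dione to an imidoylketene. What do you see on each atom? N7 carries a methyl group, C1 a dimethoxymethyl group and C9 a chlorine, while C5 and C4 each carry a carbonyl oxygen, O3 being the one on C4. N7, C1, C9, C5 and C4 make up a five-membered ring, and C1 and C9 share its carbon-carbon double bond. Which bonds break? You have two, N7-C4 and C4-C5, and they are the two bonds that hold C4 in the ring. C4 comes away with O3 as carbon monoxide, `[C-:4]#[O+:3]`, and C4-O3 is drawn double on the left and triple on the right. What do the remaining atoms become? In `C/[N:7]=[C:1](/[C:9](Cl)=[C:5]=O)C(OC)OC`, N7-C1 rises to a double bond, C9-C1 drops to a single bond, and C5-C9 rises to a double bond. C5 is now the central carbon of the ketene, with C9 on one side and its oxygen on the other. A solvent model enters by single points alone, on the geometries optimised in the gas phase; each barrier stands above the reactant at its lowest located minimum; all barriers rest on electronic energies from B3LYP-D3(BJ)/def2-SVP. In a conductor-like polarizable continuum model of acetonitrile this step's barrier is 57.5 kcal/mol; in the SMD (solvation model based on density) continuum model of acetonitrile it is 59.4 kcal/mol; that makes a shift of +1.9 kcal/mol. In the class as counted, 245 steps, the barrier shifts by a median of +1.6 kcal/mol, in eight of ten steps by +1.3 kcal/mol to +1.9 kcal/mol; this step, itself counted, lies at the upper edge of that span. If a further step of this class is in question, add 1.6 kcal/mol to the value in the conductor-like model of acetonitrile, and the result estimates that step's barrier in the SMD model of acetonitrile; that estimate has a margin of 0.3 kcal/mol (so far does the span reach from its median); the margin is as wide as the shift scatters in the class and says nothing of a model's accuracy. Carried out on this step, the rule gives 57.5 kcal/mol plus 1.6 kcal/mol, that is 59.1 kcal/mol; computed in the SMD model of acetonitrile, the barrier is 59.4 kcal/mol, and that leaves 0.3 kcal/mol, inside the margin; the barrier in the conductor-like model of acetonitrile, left as it is, lies 1.9 kcal/mol from the value computed in the SMD model of acetonitrile.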